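Groups at the reacting atoms, straight off the drawing of `CCS[C:3](=O)[O:9]/[CH:8]=[CH:5]\[CH:1]=[N:7]\C>>CCS[C:3](=O)[N:7](C)/[CH:1]=[CH:5]\[CH:8]=[O:9]`: C3 is a carbonyl carbon carrying an ethylthio group, and it is tied to the chain through O9, while N7 is an imine nitrogen carrying a methyl group. The step drawn here, read from left to right, is a 1,5-shift of an acyl group from oxygen to nitrogen.

Left-hand molecule: one open chain with no ring. O9 sits on C8, one end of the C5-C8 double bond, and that double bond is drawn cis, with O9 and C1 on the same side. C1 is the imine carbon, and the methyl group on N7 is drawn trans to C5. Around C3, the left side shows sulfur and two oxygens.

At C3, the new bond is N7-C3, and O9-C3 is lost. Along the chain, C8-O9 rises to a double bond, C5-C8 drops to a single bond, C1-C5 rises to a double bond, and N7-C1 drops to a single bond.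

Right-hand molecule: again an open chain, now ending in an aldehyde, with C8 as the aldehyde carbon and O9 as its oxygen. N7 is an amide-type nitrogen bonded to C3, and the new C1-C5 double bond is drawn cis, with N7 and C8 on the same side.

Throughout this class one molecule becomes another; a single level serves throughout, B3LYP-D3(BJ)/def2-SVP in the gas phase, for geometries and harmonic frequencies too; a reaction energy here is the product side's energy less the reactant side's, taken between the reactant and the product, each at its lowest located minimum. The correction of this step is +0.8 kcal/mol: its reaction energy is -10.2 kcal/mol in electronic energy and -9.4 kcal/mol with zero-point energy. Every vibration keeps some energy even at absolute zero, its zero-point energy; the number of molecules stays the same, so no free motion is traded for vibration: the correction comes from vibrations that have grown stiffer or softer. Whatever the class, over 14,077 computed steps in which one molecule becomes another, the largest with 26 non-hydrogen atoms, the corrections have their median at 0.0 kcal/mol; -0.9 kcal/mol to +1.8 kcal/mol holds four in five; where no class is known, nothing is added to the electronic reaction energy; keep a margin of 1.8 kcal/mol. Among 156 counted steps of this class the median correction is +0.8 kcal/mol; +0.3 kcal/mol to +1.3 kcal/mol holds four in five; this step's own correction lies inside that range. The finer rule puts the reaction energy with zero-point energy of a further step of the class at its electronic reaction energy plus 0.8 kcal/mol, margin 0.5 kcal/mol (how far that range reaches from its median); what the margin covers is the correction's spread, not the error of a reaction energy. Here the rule by the count of molecules leaves -10.2 kcal/mol as it stands, and the calculation gives -9.4 kcal/mol: a gap of 0.8 kcal/mol, inside that rule's margin of 1.8 kcal/mol. The class's rule on this step: -10.2 kcal/mol plus 0.8 kcal/mol gives -9.4 kcal/mol, which is the computed value to the tenth; on this step the class's rule is the closer of the two.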